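`[BH3-:3][NH3+:6].FC(F)[C:9](c1ccccc1Cl)=[O:5]`

Both reactions are drawn with the same partner, `[BH3-:3][NH3+:6]`, in which B3 and N6 are bonded to each other, and with a ketone whose carbonyl carbon C9 bears a difluoromethyl group. The 2-chlorophenyl member reads `[BH3-:3][NH3+:6].FC(F)[C:9](c1ccccc1Cl)=[O:5]>>[BH2:3][NH2:6].FC(F)[C@H:9](c1ccccc1Cl)[OH:5]`. The isobutyl member puts `CC(C)C[C:9](=[O:5])C(F)F` in the place of `[O:5]=[C:9](c1ccccc1Cl)C(F)F`, and the rest of the drawing stays as it is. The varied group stands directly on C9, the atom that receives H3. The ring is attached to C9 through one of its carbons, and the chlorine sits on the ring carbon next to that one. The isobutyl chain reaches C9 through a methylene carbon. In the drawn change, H3 leaves B3 for C9, and H6 leaves N6 for O5. H3-C9 and H6-O5 form, while B3-H3 and H6-N6 break. C9-O5 drops to a single bond.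

The hydrogen arriving at C9 was expected to carry negative character, and the forecaster reasoned that a group able to take up electron density there should help. It reasoned that the ring would do this through its pi system, and that the chlorine would draw further density out inductively. The isobutyl chain was expected to release electron density mildly and to offer no delocalization. The forecaster judged that any loss of conjugation in the aryl ketone would be small. The forecaster expected the 2-chlorophenyl member to have the lower barrier, and it guessed a size for the gap.

The level is ωB97M-V/def2-TZVP//B3LYP-D3(BJ)/def2-SVP in the gas phase and the energies are given in electronic energy, unless something else is named; a barrier is counted from the separated molecules. The blind forecast that the 2-chlorophenyl member would have the lower barrier holds: the barrier in electronic energy above the separated molecules at ωB97M-V/def2-TZVP//B3LYP-D3(BJ)/def2-SVP in the gas phase for the 2-chlorophenyl member, 1.6 kcal/mol, is lower than that for the isobutyl member, 2.8 kcal/mol. For the size of the gap, the blind forecast of 2.0 kcal/mol for the gap by which the 2-chlorophenyl member would lie below the other, both barriers taken in electronic energy above the separated molecules at ωB97M-V/def2-TZVP//B3LYP-D3(BJ)/def2-SVP in the gas phase, came out 0.8 kcal/mol too large, which counts as a hit. The barrier in electronic energy above the separated molecules at ωB97M-V/def2-TZVP//B3LYP-D3(BJ)/def2-SVP in the gas phase of the isobutyl member lies 1.2 kcal/mol above that of the 2-chlorophenyl member.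

Now the transition states. By bond order is meant the Wiberg bond order in the IAO basis, by charge the IAO charge, at B3LYP-D3(BJ)/def2-SVP. The transition state is early in both members. The varied group stands on C9. The next bond to ask about is H3-C9, the one that forms there, along with B3-H3, the bond that gives up H3. In the isobutyl member, B3-H3 and H3-C9 are about equally far along at the transition state of the isobutyl member, and H3-C9 is further along than H6-N6 at the transition state of the isobutyl member. On the other side of the ketone, H6 moves between N6 and O5. H6-O5 and H6-N6 are about equally far along at the transition state of the isobutyl member, and B3-H3 is further along than H6-O5 at the transition state of the isobutyl member. The 2-chlorophenyl member can be read through the same bonds: B3-H3 is further along than H6-N6 at the transition state of the 2-chlorophenyl member, and at the transition state of the 2-chlorophenyl member, H6-O5 is less advanced than B3-H3. The same pair in the isobutyl member gives this clause: at the transition state of the isobutyl member, H6-N6 is less advanced than B3-H3.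

Between the two members, the two members are about the same in the share of its change in bond order that H6-O5 has made, the share of its change in bond order that H3-C9 has made, the share of its change in bond order that H6-N6 has made, the share of its change in bond order that B3-H3 has made, the charge on H6, the charge on N6, the charge on B3, the charge on H3 and the charge on C9, all at the transition state. The carbonyl oxygen remains to be compared: the calculation places -0.53 e on O5 at the transition state of the 2-chlorophenyl member, against -0.55 e on O5 at the transition state of the isobutyl member.

At the end of the step, the reaction energy in electronic energy between the separate, relaxed molecules of the two sides at ωB97M-V/def2-TZVP//B3LYP-D3(BJ)/def2-SVP in the gas phase for the 2-chlorophenyl member, -30.0 kcal/mol, is lower than that for the isobutyl member, -25.9 kcal/mol. Finally, the barrier in electronic energy above the separated molecules at B3LYP-D3(BJ)/def2-SVP in the gas phase for the 2-chlorophenyl member, -5.2 kcal/mol, is lower than that for the isobutyl member, -3.8 kcal/mol.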